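`C#[C:5][C:3](N)=O.N[CH:1]=[O:6]`

The ring of four reacting atoms at the saddle point is C1, O6, C3 and C5, drawn from the two molecules in `C#[C:5][C:3](N)=O.N[CH:1]=[O:6]>>C#[C:5][CH:1](N)[O:6][C:3](N)=O`. The bonds that change in this step: a carbon-carbon bond forms, a carbon-oxygen bond forms, a carbon-carbon bond breaks and a carbon-oxygen double bond becomes a single bond; the members of its class, steps that start from two molecules, drawn from a public data set and recomputed here, share this pattern. The class takes in which changing bonds share an atom and leaves out all else in a structure; in size the members go up to 10 non-hydrogen atoms.

Now the two molecules, as drawn. The left one is propiolamide, `C#[C:5][C:3](N)=O`: a primary amide whose carbonyl carbon C3 bears an amino group, a doubly bonded oxygen and an ethynyl group, joined through C5. C5 is the inner alkyne carbon, triple-bonded to a terminal carbon that carries one hydrogen. The right one is formamide, `N[CH:1]=[O:6]`: C1 bears one hydrogen and an amino group and is doubly bonded to O6. Each molecule supplies two of the reacting atoms: C3 and C5 from propiolamide, C1 and O6 from formamide.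

Now the changes. C3-C5 breaks. C5-C1 forms, joining the ethynyl group to the formamide carbon. C3-O6 forms, joining the formamide oxygen to the amide carbon. C1-O6 drops to a single bond. The product `C#[C:5][CH:1](N)[O:6][C:3](N)=O` is a carbamate: C1 now bears a hydrogen, an amino group, the ethynyl group and O6, and O6 links C1 to C3, whose other neighbours are an amino group and a doubly bonded oxygen.

Both barriers count from the separated molecules, at B3LYP-D3(BJ)/def2-SVP, with geometries and harmonic frequencies of that level, as ideal gases at 298.15 K and 1 atm each; in this class two molecules meet at the saddle point. Zero-point energy, thermal enthalpy and entropy all change on the way up; the first two changes, and minus the temperature times the third, make the electronic barrier a free energy of activation. This step's barrier is 59.8 kcal/mol in electronic energy and 72.4 kcal/mol in free energy: a correction of +12.6 kcal/mol. Two molecules become one unit at the saddle point, so free motion turns into vibration: the entropy term alone comes to +12.2 kcal/mol. 72 of this class's steps give a median correction of +13.2 kcal/mol; their middle four fifths span +11.1 kcal/mol to +15.2 kcal/mol; the step told here lies inside that range. Adding 13.2 kcal/mol to the electronic barrier of each of these steps gave the one in free energy to within 2.1 kcal/mol in at least four cases in five: the margin to keep. The rule's answer for this step is 73.0 kcal/mol, the calculated barrier 72.4 kcal/mol; they part by 0.6 kcal/mol: inside the margin.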